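How does the step `N#Cc1cccc([C:6]#[N+:2][CH2-:9])c1.CCC[C:8]#[N:5]>>CCC[C:8]1=[N:5][CH2:9][N:2]=[C:6]1c1cccc(C#N)c1` proceed bond by bond, how high is its barrier, and where does it end?

C6 bears a benzene ring that carries a cyano group meta to C6. N2, the nitrogen with the formal positive charge, bears the methylene end C9, which has the formal negative charge. C8 bears a propyl chain, and N5 is the nitrogen of the cyano group on that chain. Partner A is `[CH2-:9][N+:2]#[C:6]c1cccc(C#N)c1`, which bears N2, C6 and C9, and partner B is `CCC[C:8]#[N:5]`, which bears N5 and C8.

As drawn, from left to right, this step is a 1,3-dipolar cycloaddition of a nitrile ylide to a cyano group.

Two bonds form, C6-C8 and C9-N5. C8-N5 is drawn as a triple bond in partner B and as a double bond in the product, and C6-N2 as a triple bond in partner A and as a double bond in the product. The product holds a five-membered ring.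

The open questions are these. How many stages does the path have? How long are the new bonds at the transition state, and how far has each come? Which partner gives up charge?

The path runs in one stage. The saddle point, with a single imaginary frequency of 316i cm-1, shows lengths of 2.29 Å for C6-C8 and 2.30 Å for C9-N5 at the transition state. At the other end of the path stand a C6-C8 distance of 1.51 Å at the product end of the path and a C9-N5 distance of 1.44 Å.

For the progress of the bonds, note that bond orders are Wiberg bond orders in the IAO basis and charges are IAO charges, at B3LYP-D3(BJ)/def2-SVP. The two forming bonds have made 24% of their change in bond order on average at the transition state. C6-C8 and C9-N5 are about equally far along at the transition state, because the bond order of C6-C8 at the transition state, 0.27, and that of C9-N5, 0.23, are about the same. Two of the bonds present from the start show C8-N5 with a bond order of 2.60 at the transition state and C9-N2 with a bond order of 1.53. The transition state is early.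

As for the flow of charge, partner A has given up 0.13 e of charge at the transition state, and partner B has taken up 0.13 e of charge at the transition state.

How high is the barrier? The level is ωB97M-V/def2-TZVP//B3LYP-D3(BJ)/def2-SVP in the gas phase, the energies are given in electronic energy and a barrier is counted from the complex of the two partners, unless something else is named. The calculation gives a 15.7 kcal/mol barrier above the complex of the two partners, in electronic energy at ωB97M-V/def2-TZVP//B3LYP-D3(BJ)/def2-SVP in the gas phase.

What does it cost to bend each partner into shape? The electronic distortion energy of partner A at B3LYP-D3(BJ)/def2-SVP in the gas phase, 13.4 kcal/mol, is larger than that of partner B, 7.4 kcal/mol.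

Where does the step end? The computed path closes with a reaction energy of -55.4 kcal/mol between the minima at the two ends of the path, in electronic energy at ωB97M-V/def2-TZVP//B3LYP-D3(BJ)/def2-SVP in the gas phase.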